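Let us start with the drawing on the board: `COC[NH2+:9][BH3-:1].C1CC[C:5](=[O:6])C1>>COC[NH:9][BH2:1].C1CC[CH:5]([OH:6])C1`. On the left stand two molecules. One of them joins N9 to B1, with a positive formal charge on N9 and a negative formal charge on B1. N9 carries H9, another hydrogen and a methoxymethyl group; B1 carries H1 and two other hydrogens. The other molecule is a ketone with a five-membered ring. Its carbonyl carbon is C5, its oxygen is O6, and C5 has two ring methylene groups as neighbours. On the right, N9 and B1 carry no formal charge, C5 carries the former H1 and O6 carries the former H9, so the ketone has become an alcohol. Two bonds must form, H1-C5 and H9-O6, and two must break, H9-N9 and B1-H1. In the same step C5-O6 drops to a single bond.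

The step drawn here, read from left to right, is a transfer of two hydrogens from an amine borane to a carbonyl group.

All of this comes from the drawing; the rest needs the calculation. We walk the path from the reactant end toward the product end, and we fix our terms at the outset. What follows is electronic energy at B3LYP-D3(BJ)/def2-SVP in the gas phase wherever nothing else is named, with each barrier counted from the complex of the two partners. Bond orders are Wiberg bond orders in the IAO basis and charges are IAO charges.

The atoms to watch are H1 and H9, each with an old partner, B1 or N9, and a new one, C5 or O6. At 25% of the stretch of the path in which the bonds change the electronic energy at B3LYP-D3(BJ)/def2-SVP in the gas phase is 14.6 kcal/mol above the complex of the two partners, with H9-O6 at 1.46 Å (bond order 0.20), H1-C5 at 1.55 Å (0.26), H9-N9 at 1.08 Å (0.68), B1-H1 at 1.28 Å (0.68).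

Where does the transition state lie? The transition state lies at 32% of the stretch of the path in which the bonds change. How high does it stand? The calculation gives a barrier of 16.4 kcal/mol in electronic energy above the complex of the two partners at B3LYP-D3(BJ)/def2-SVP in the gas phase. Right beside it we write a barrier of 20.5 kcal/mol in electronic energy above the complex of the two partners at ωB97M-V/def2-TZVP//B3LYP-D3(BJ)/def2-SVP in the gas phase.

How far have the forming and breaking bonds come at this saddle point? The four forming and breaking bonds have made 41% of their change in bond order at the transition state, on average: by that measure (under 40% early, over 60% late) it is central; where it lies on the way, in per cent of the stretch, is another measure. Around H9, how do H9-O6 and H9-N9 compare there? H9-O6 and H9-N9 are about equally far along at the transition state. Around H1, how do B1-H1 and H1-C5 compare? At the transition state, B1-H1 and H1-C5 are about equally far along. And of the two bonds that break, B1-H1 and H9-N9, which has come further at the transition state? At the transition state, H9-N9 is less advanced than B1-H1.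

Now we step back and take the path as a whole. Along the path the bonds change in one stage.

We turn back to O6 and C5, the atoms that take up H9 and H1. At 49% of the stretch of the path in which the bonds change the electronic energy at B3LYP-D3(BJ)/def2-SVP in the gas phase is 6.1 kcal/mol above the complex of the two partners, with H9-O6 at 1.00 Å (bond order 0.71), H1-C5 at 1.14 Å (0.75), H9-N9 at 1.61 Å (0.16), B1-H1 at 1.58 Å (0.19). The point at 49% of that stretch is not the path's end: its energy stands 14.2 kcal/mol above the minimum at the product end of the path. For the step as a whole we note a reaction energy in electronic energy between the minima at the two ends of the path at B3LYP-D3(BJ)/def2-SVP in the gas phase that comes to -8.1 kcal/mol.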